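The bonds to be made and broken can be read from `C=[C:3](C)[CH:2]=O.N/[CH:5]=[CH:4]\O>>C=[C:3](C)[CH:4](O)[CH:5](N)[CH:2]=O`. C3-C4 forms and C2-C5 forms, C3-C2 breaks, and C4-C5 drops to a single bond. C3 keeps its methylene and methyl groups, C2 keeps its oxygen, the hydroxyl group stays on C4 and the amino group stays on C5. The double bond to the methylene group and the carbon-oxygen double bond at C2 stand on both sides of the arrow. Two separate molecules stand on the left and one on the right, an open chain in which C4 and C5 lie between C3 and C2. At the saddle point, C2, C3, C4 and C5 make up a ring of four atoms.

That saddle point and the minima on both sides were optimised at B3LYP-D3(BJ)/def2-SVP in gas phase; each further level in this account is a single point on those structures. A barrier is always a barrier at some level, and several questions stay open here. How high is the barrier at the level of the optimisation? What do the other levels give for this one saddle point? How far does the number differ from level to level, and in which direction? What does the dispersion term do to the barrier?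

Energies are given in electronic energy at B3LYP-D3(BJ)/def2-SVP in the gas phase, unless something else is named, and a barrier is counted from the separated molecules. For this step the calculation finds a barrier in electronic energy above the separated molecules at B3LYP-D3(BJ)/def2-SVP in the gas phase that comes to 45.0 kcal/mol.

Three single points come next. The first returns a barrier in electronic energy above the separated molecules at B3LYP/def2-SVP//B3LYP-D3(BJ)/def2-SVP in the gas phase that comes to 52.0 kcal/mol. The second yields a barrier in electronic energy above the separated molecules at M06-2X/def2-TZVP//B3LYP-D3(BJ)/def2-SVP in the gas phase that comes to 51.3 kcal/mol. The third brings a barrier in electronic energy above the separated molecules at ωB97M-V/def2-TZVP//B3LYP-D3(BJ)/def2-SVP in the gas phase that comes to 50.2 kcal/mol.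

Now the differences, each counted against the level of the optimisation and taken in the same order. At B3LYP-D3(BJ)/def2-SVP, in electronic energy, the D3(BJ) dispersion term lowers the barrier, counted from the separated molecules, by 7.1 kcal/mol. Turning to the second single point, in electronic energy in the gas phase, the change from B3LYP-D3(BJ)/def2-SVP to M06-2X/def2-TZVP//B3LYP-D3(BJ)/def2-SVP raises the barrier, counted from the separated molecules, by 6.3 kcal/mol. For the third, in electronic energy in the gas phase, the change from B3LYP-D3(BJ)/def2-SVP to ωB97M-V/def2-TZVP//B3LYP-D3(BJ)/def2-SVP raises the barrier, counted from the separated molecules, by 5.2 kcal/mol.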